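Groups on the reacting atoms, as drawn. In the nitrogen chain `COC(=O)[N-:7]/[N+:9](C)=[N:6]/C` the three atoms run N7, N9, N6. N7 carries the methoxycarbonyl group and the formal negative charge. N9, in the middle, carries a methyl group and the formal positive charge. N6 carries a methyl group too. N6 and N9 are drawn with a double bond between them, N7 and N9 with a single bond. So each of the three nitrogens holds one substituent, and the molecule is neutral overall.

The other molecule is `C[C:5]#[C:4]Br`, a carbon-carbon triple bond with one substituent at each end: C4 bears bromine, C5 bears a methyl group. No hydrogen sits on either of these two carbons.

The whole reaction as drawn: `COC(=O)[N-:7]/[N+:9](C)=[N:6]/C.C[C:5]#[C:4]Br>>COC(=O)[N:7]1[N:9](C)[N:6](C)[C:5](C)=[C:4]1Br`. Two bonds form in this step: N6-C5 joins the methyl-bearing end of the nitrogen chain to the methyl-bearing carbon, and N7-C4 joins the nitrogen with the methoxycarbonyl group to the carbon with bromine. N6-N9 drops to a single bond, and C5-C4 goes from triple to double. Nothing breaks outright.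

The product is `COC(=O)[N:7]1[C:4](Br)=[C:5](C)[N:6](C)[N:9]1C`. It is a five-membered ring of three nitrogens and two carbons. Going round: N7, N9, N6, C5, C4 and back to N7. Every group stays on its original atom: the methoxycarbonyl group on N7, next to the carbon with bromine; a methyl group on N9; a methyl group on N6, beside C5 and its methyl group; bromine on C4. The formal charges on N7 and N9 are gone in the product, which is drawn with all atoms neutral. C5-C4 is the one multiple bond left in the ring, and the carbonyl of the methoxycarbonyl group stays outside it.

This reaction's class has a card, which rests on 36 reactions of our own computing; each is, as drawn, a 1,3-dipolar cycloaddition of an azimine to an alkyne, and has a path that joins its two ends; all of them pair an azimine with an internal alkyne or ethyne. Energies are electronic energies at ωB97M-V/def2-TZVP//B3LYP-D3(BJ)/def2-SVP in the gas phase; a barrier counts from the separated molecules. From 8.0 kcal/mol to 21.5 kcal/mol run the middle eight tenths of the card's barriers; the median of all is 13.7 kcal/mol. The card's test on itself: each member is left out in turn and given the median of the others; the mean absolute error is 3.5 kcal/mol, and 53% of the estimates lie within two kcal/mol. Left out in its turn, this reaction is given 13.8 kcal/mol. The barrier from the calculation itself is 13.4 kcal/mol. That lies inside the span of the card's middle eight tenths. The estimate is 0.4 kcal/mol too high; this miss is smaller than the card's mean error, 3.5 kcal/mol. At the saddle point, for N6-C5 the card's middle eight tenths run from 2.08 Å to 2.20 Å, the card's estimate is 2.15 Å, the calculated length 2.20 Å; for N7-C4 the card's middle eight tenths run from 2.12 Å to 2.22 Å, the card's estimate is 2.19 Å, the calculated length 2.22 Å. As judged by how far its bonds have changed, the saddle point is early.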